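Start with the tert-butyl case as drawn: `O=c1o[cH:9][cH:6][cH:8][c:1]1F.CC(C)(C)[C:4]#[CH:3]>>CC(C)(C)[C:4]1=[CH:3][C@@H:9]2OC(=O)[C@@:1]1(F)[CH:8]=[CH:6]2`. The ring partner is `O=c1o[cH:9][cH:6][cH:8][c:1]1F`. C1 carries the fluorine and sits next to the lactone carbonyl, and C9 carries the ring oxygen. The alkyne `CC(C)(C)[C:4]#[CH:3]` has a hydrogen on its end carbon C3 and the tert-butyl group on C4. Two bonds form, C1-C4 and C9-C3, and a bridged lactone results. In the ring, C1-C8 and C6-C9 drop to single bonds and C8-C6 rises to a double bond, while the triple bond C4-C3 ends up as a double bond. The second reaction keeps all of these atoms and swaps one group: its alkyne is `COB(OC)[C:4]#[CH:3]`, with dimethoxyboryl on C4. The change sits directly on an atom that gains a bond.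

The forecaster reasoned that the empty p orbital on boron would lower the alkyne's accepting orbital. It expected boron to stabilise negative character building at C4. The forecaster thought the flat boryl group would cost little room. It pictured the three methyl groups of the tert-butyl on C4 pressing against the fluorine-bearing C1, and it mistakenly expected the weak donation of that group to work against an electron-poor ring, whereas donation to the alkyne normally favours reaction with such a ring. The forecaster expected the dimethoxyboryl member to have the lower barrier, and it guessed a definite size for the gap.

What follows is electronic energy at ωB97M-V/def2-TZVP on geometries from B3LYP-D3(BJ)/def2-SVP in the gas phase wherever nothing else is named, with each barrier counted from the separated molecules. The blind forecast that the dimethoxyboryl member would have the lower barrier holds: the barrier in electronic energy above the separated molecules at ωB97M-V/def2-TZVP//B3LYP-D3(BJ)/def2-SVP in the gas phase for the dimethoxyboryl member, 18.2 kcal/mol, is lower than that for the tert-butyl member, 22.1 kcal/mol. On the size of the gap, the blind forecast of 4.0 kcal/mol for the gap by which the dimethoxyboryl member would lie below the other, both barriers taken in electronic energy above the separated molecules at ωB97M-V/def2-TZVP//B3LYP-D3(BJ)/def2-SVP in the gas phase, came out 0.1 kcal/mol too large, which counts as a hit. Member against member, the barrier in electronic energy above the separated molecules at ωB97M-V/def2-TZVP//B3LYP-D3(BJ)/def2-SVP in the gas phase of the dimethoxyboryl member lies 3.9 kcal/mol below that of the tert-butyl member.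

Now the two transition states, bond by bond. The group stands on C4. The bond to look at next is C1-C4. The bond orders are of Wiberg's kind, in the IAO basis, at B3LYP-D3(BJ)/def2-SVP. The two members are about the same in the C1-C4 distance and the share of its change in bond order that C1-C4 has made, all at the transition state. The other new bond joins the alkyne end C3 to C9, beside the ring oxygen. Turning to C9-C3 in the computed structures, C9-C3 at the transition state of the dimethoxyboryl member, 1.98 Å, is shorter than that bond at the transition state of the tert-butyl member, 2.06 Å. In terms of bond order, the share of its change in bond order that C9-C3 has made at the transition state of the tert-butyl member, 41%, is smaller than that at the transition state of the dimethoxyboryl member, 47%. Inside each member the two new bonds can be set against each other: at the transition state of the tert-butyl member, C1-C4 is less advanced than C9-C3, and at the transition state of the dimethoxyboryl member, C1-C4 is less advanced than C9-C3. The transition state is early in both members.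

As for where the step ends in the calculation, the reaction energy in electronic energy between the separate, relaxed molecules of the two sides at ωB97M-V/def2-TZVP//B3LYP-D3(BJ)/def2-SVP in the gas phase for the tert-butyl member, -40.3 kcal/mol, is lower than that for the dimethoxyboryl member, -36.8 kcal/mol. For the level that made the geometries, the barrier in electronic energy above the separated molecules at B3LYP-D3(BJ)/def2-SVP in the gas phase for the dimethoxyboryl member, 11.7 kcal/mol, is lower than that for the tert-butyl member, 16.1 kcal/mol.

Does the C9-C3 distance at the transition state go along with the barrier here?

In this pair the lower barrier in electronic energy above the separated molecules at ωB97M-V/def2-TZVP//B3LYP-D3(BJ)/def2-SVP in the gas phase goes with the shorter C9-C3 distance at the transition state.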